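`COC(=O)[C:1]1=[C:6](c2cccnc2)[C@@H:9]2O[C@H:5]1[CH:7]=[CH:8]2`

Two groups sit next to the reacting atoms in this case: the ester group on C1 and the pyridine ring on C6, two carbons joined by a ring double bond. C9 is bonded to the bridging oxygen, to C6 and to C8, and C5 is bonded to the same oxygen, to C1 and to C7. Each of these two bridgehead carbons carries one hydrogen. C7 and C8 hold the second ring double bond and carry hydrogen alone. The step as drawn is `COC(=O)[C:1]1=[C:6](c2cccnc2)[C@@H:9]2O[C@H:5]1[CH:7]=[CH:8]2>>COC(=O)[c:1]1[c:6](-c2cccnc2)[cH:9]o[cH:5]1.[CH:8]#[CH:7]`. The step drawn here, read from left to right, is a retro-Diels-Alder loss of an alkyne from a 7-oxanorbornadiene to a furan.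

Reading across the arrow, C9-C8 and C5-C7 break. C7-C8 is drawn double on the left and triple on the right, in acetylene. C9-C6, C1-C5 and C6-C1 are bonds of the furan ring on the right, and that ring holds the ester group and the pyridine ring on neighbouring carbons. What the drawing leaves open is the height of the barrier, the place of the transition state on the path and the order of the bond changes.

Two conventions apply from here on. Unless something else is named, an energy here is an electronic energy at B3LYP-D3(BJ)/def2-SVP in the gas phase, and a barrier is counted from the minimum at the reactant end of the path. In the same way, the bond orders are of Wiberg's kind, in the IAO basis and the charges are IAO charges.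

How many stages does the path have? The path runs in one stage. The bonds to watch are C9-C8 and C5-C7. 3% into the stretch of the path in which the bonds change, the electronic energy at B3LYP-D3(BJ)/def2-SVP in the gas phase stands at 6.4 kcal/mol above the minimum at the reactant end of the path; C9-C8 is 1.70 Å long (bond order 0.89), C5-C7 is 1.62 Å long (0.92).

Do C9-C8 and C5-C7 change together or one after the other? C9-C8 reaches half of its change at 43% of the stretch of the path in which the bonds change, and C5-C7 reaches half of its change at 48% of that stretch.

Where does the transition state lie? The transition state comes at 53% of that stretch. Judged by how far the bond changes have come, the transition state is late. Back at C9-C8 and C5-C7, 53% into the stretch of the path in which the bonds change, the electronic energy at B3LYP-D3(BJ)/def2-SVP in the gas phase stands at 37.7 kcal/mol above the minimum at the reactant end of the path; C9-C8 is 2.22 Å long (bond order 0.36), C5-C7 is 2.09 Å long (0.42). At 53% of that stretch the path is not yet at its end: the energy there lies 28.2 kcal/mol above the minimum at the product end of the path. The step carries a 9.5 kcal/mol reaction energy in electronic energy between the minima at the two ends of the path at B3LYP-D3(BJ)/def2-SVP in the gas phase.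

How high is the barrier? The calculation gives a 37.7 kcal/mol barrier in electronic energy above the minimum at the reactant end of the path at B3LYP-D3(BJ)/def2-SVP in the gas phase. Beside it stands a 41.7 kcal/mol barrier in electronic energy above the minimum at the reactant end of the path at ωB97M-V/def2-TZVP//B3LYP-D3(BJ)/def2-SVP in the gas phase.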